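Bonds to make and break in `CCC[C:3]#[N+:8][S-:2].FC(F)[C:9]#[CH:6]>>CCC[c:3]1[n:8][s:2][c:9](C(F)F)[cH:6]1`: C3-C6 and S2-C9 form, nothing breaks outright, and C3-N8 and C6-C9 stay bonded, each drawn as a triple bond on the left side alone.

As drawn, from left to right, this step is a 1,3-dipolar cycloaddition of a nitrile sulfide to an alkyne.

Start with the nitrile sulfide, `CCC[C:3]#[N+:8][S-:2]`. Its reacting part is a chain of three atoms: C3, N8 and S2. C3 carries the propyl group and is joined to N8 by the triple bond. N8 has the formal plus charge and is also bonded to S2, which has the formal minus charge and bears nothing else. So the two ends of this chain are a carbon with an alkyl group and a bare sulfur.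

Now the alkyne, `FC(F)[C:9]#[CH:6]`. C6 and C9 share the triple bond, and its two ends differ: C6 bears one hydrogen, while C9 bears the difluoromethyl group, whose carbon holds the two fluorines and one hydrogen.

The drawn pairing joins the propyl-bearing C3 to the hydrogen-bearing C6, and S2 to the difluoromethyl-bearing C9.

The product, `CCC[c:3]1[cH:6][c:9](C(F)F)[s:2][n:8]1`, has a new five-membered ring of one sulfur, one nitrogen and three carbons, closed by C3-C6 and S2-C9. C3 now bears the propyl group and two ring bonds, C6 its hydrogen, and C9 the difluoromethyl group beside S2. The formal charges are gone. In a Kekulé drawing of the ring, C3-N8 and C6-C9 are double bonds.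

Electronic energies in the gas phase, barriers from the separated molecules; both levels on geometries from B3LYP-D3(BJ)/def2-SVP. From B3LYP-D3(BJ)/def2-SVP to B3LYP-D3(BJ)/def2-TZVP this step's barrier goes from 4.0 kcal/mol to 6.6 kcal/mol: by +2.6 kcal/mol. In its class, 298 steps computed alike, the same change comes to +2.4 kcal/mol in the median and to between +1.8 kcal/mol and +3.4 kcal/mol in eight of ten: this step lies inside that span. For a next step of this class computed alike: add the class's median to the barrier at B3LYP-D3(BJ)/def2-SVP and allow for 1.0 kcal/mol: so near the sum came to the barrier at B3LYP-D3(BJ)/def2-TZVP in eight of ten or more of these steps. This step's own sum, 6.4 kcal/mol, misses its barrier at B3LYP-D3(BJ)/def2-TZVP by 0.2 kcal/mol: within the allowance.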